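Start with the groups on the reacting atoms. In `CCC/[C:8](C)=[S+:5]/[O-:3]`, C8 carries a propyl group and a methyl group and is doubly bonded to S5. That sulfur has a formal positive charge and also holds O3, which has a formal negative charge. The chain C8, S5, O3 thus has a carbon at one end and an oxygen at the other. The second molecule, `C[C:4]#[C:7]Br`, is a short alkyne: C4 bears a methyl group, C7 bears a bromine atom, and a triple bond joins them.

Which alkyne carbon meets which end of the chain? Each end can bond to either carbon, so two rings are possible. Both have five atoms: C8, S5, O3 and the two former alkyne carbons. On the bromo-bearing carbon at carbon path, C8-C7 forms and O3-C4 forms, giving `CCC[C@@:8]1(C)[S:5][O:3][C:4](C)=[C:7]1Br`, with the bromine on the ring carbon bonded to C8. On the bromo-bearing carbon at oxygen path, C8-C4 forms and O3-C7 forms, giving `CCC[C@:8]1(C)[S:5][O:3][C:7](Br)=[C:4]1C`, with the bromine on the ring carbon bonded to O3. On both paths C8-S5 drops to a single bond and C4-C7 drops to a double bond.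

What would the structures alone suggest? The forecaster reasoned that C8 would be the nucleophilic end of the chain and O3 the electrophilic end, which is probably mistaken, as the nucleophilic end of such a chain is usually the oxygen. It reasoned that bromine would polarise the triple bond. The forecaster expected that C4 would carry the larger share of the acceptor orbital and would pair with C8. C7 should then be the natural partner for O3. Bromine beside oxygen should cost little, and bromine beside C8 should cost more. The forecaster expected that the bromo-bearing carbon at oxygen path would have the lower barrier. It guessed a size for the gap between the two barriers as well.

Unless something else is named, an energy here is an electronic energy at ωB97M-V/def2-TZVP on geometries from B3LYP-D3(BJ)/def2-SVP in the gas phase, and a barrier is counted from the separated molecules. On the order of the two barriers: the blind forecast that the bromo-bearing carbon at oxygen path would have the lower barrier does not hold: the barrier in electronic energy above the separated molecules at ωB97M-V/def2-TZVP//B3LYP-D3(BJ)/def2-SVP in the gas phase on the bromo-bearing carbon at carbon path, 22.5 kcal/mol, is lower than that on the bromo-bearing carbon at oxygen path, 27.1 kcal/mol. The blind forecast of 2.5 kcal/mol for the gap by which the bromo-bearing carbon at oxygen path would lie below the other, both barriers taken in electronic energy above the separated molecules at ωB97M-V/def2-TZVP//B3LYP-D3(BJ)/def2-SVP in the gas phase, came out 7.1 kcal/mol too large.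

What do the two transition states look like? In each, the reacting atoms form a ring of five atoms. Charges are IAO charges and bond orders are Wiberg bond orders in the IAO basis, at B3LYP-D3(BJ)/def2-SVP. In the calculation, C8-C7 stands at 29% of its change in bond order at the transition state of the bromo-bearing carbon at carbon path, and O3-C4 stands at 25% of its change in bond order. The optimised structure on the other path has the matching figures: C8-C4 stands at 30% of its change in bond order at the transition state of the bromo-bearing carbon at oxygen path, and O3-C7 stands at 29% of its change in bond order. Across the pair, the transition state is early in both paths.

Where does that leave the two paths? The bromo-bearing carbon at carbon path is favoured over the bromo-bearing carbon at oxygen path, of the paths computed. In numbers, the barrier in electronic energy above the separated molecules at ωB97M-V/def2-TZVP//B3LYP-D3(BJ)/def2-SVP in the gas phase of the bromo-bearing carbon at carbon path lies 4.6 kcal/mol below that of the bromo-bearing carbon at oxygen path.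

What sets the two transition states apart? The atoms of the chain give one comparison. At its carbon end, the charge on C8 at the transition state of the bromo-bearing carbon at oxygen path, -0.10 e, and that at the transition state of the bromo-bearing carbon at carbon path, -0.09 e, are about the same. At its oxygen end, the charge on O3 at the transition state of the bromo-bearing carbon at oxygen path, -0.69 e, is more positive than that at the transition state of the bromo-bearing carbon at carbon path, -0.72 e. The two carbons of the former triple bond give another: the calculation has a charge of -0.26 e on C7 at the transition state of the bromo-bearing carbon at carbon path and a charge of 0.05 e on C4. On the other path the same two atoms show a charge of -0.10 e on C4 at the transition state of the bromo-bearing carbon at oxygen path and a charge of -0.12 e on C7.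

How do the two rings compare as products? For these, the reaction energy in electronic energy between the separate, relaxed molecules of the two sides at ωB97M-V/def2-TZVP//B3LYP-D3(BJ)/def2-SVP in the gas phase on the bromo-bearing carbon at carbon path, -55.4 kcal/mol, is lower than that on the bromo-bearing carbon at oxygen path, -51.1 kcal/mol. A second pair of barriers stands beside the first: the barrier in electronic energy above the separated molecules at B3LYP-D3(BJ)/def2-SVP in the gas phase on the bromo-bearing carbon at carbon path, 12.7 kcal/mol, is lower than that on the bromo-bearing carbon at oxygen path, 17.8 kcal/mol.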